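Look with me at what the forecaster had in front of it: `[Cl:7][C:9][Cl:2].CC(C)CC(C)(C)[C:3]#[CH:8]>>CC(C)CC(C)(C)[C:3]1=[CH:8][C@@:9]1([Cl:7])[Cl:2]`. As drawn, from left to right, this step is an addition of a singlet carbene to an alkyne (a cyclopropene forms). Partner A is `[Cl:7][C:9][Cl:2]`, which bears Cl2, Cl7 and C9, and partner B is `[CH:8]#[C:3]C(C)(C)CC(C)C`, which bears C3 and C8.

What comes to mind first? The first thought of the forecaster was that C9 should approach the triple bond side-on. The empty orbital on C9 would take electrons from the triple bond, and its filled lone pair would pass electrons back.

Which end of the triple bond would C9 reach more closely? You can read the groups off the drawing: C3 carries a quaternary carbon, and C8 carries only hydrogen. The forecaster reasoned that an electrophilic carbene should lean toward the more substituted end, which it took, probably wrongly, for the electron-richer one; in a terminal alkyl alkyne the electron-richer end is usually the terminal carbon. It also thought that the large group on C3 would dampen that lean. So C9-C3 was expected to be the shorter of the two.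

And the height of the climb? The forecaster reasoned that an alkyne would be less nucleophilic than an alkene, and that the ring would cost energy to make. It also thought that a high-energy carbene and a strongly exothermic step should keep the barrier in check.

What would the transition state look like? The forecaster expected an early one because the carbene should be highly reactive and the step strongly exothermic. It pictured long forming bonds and an alkyne hardly distorted.

Now to the saddle point itself. Take the bond to the substituted carbon. The optimised structure has C9-C3 at 2.19 Å at the transition state, and the forecast of 2.25 Å for C9-C3 is 0.06 Å longer than the calculated value and counts as a hit. On the terminal side you find C9-C8 at 2.55 Å, and the forecast of 2.40 Å for C9-C8 is 0.15 Å shorter than the calculated value and counts as a hit. Set side by side, C9-C3 at the transition state, 2.19 Å, is shorter than C9-C8, 2.55 Å. Where do these two bonds end up? The finished ring carries C9-C3 at 1.46 Å at the product end of the path and C9-C8 at 1.45 Å.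

What about bond orders? By bond order is meant the Wiberg bond order in the IAO basis, by charge the IAO charge, at B3LYP-D3(BJ)/def2-SVP. The computed saddle point shows C9-C8 with a bond order of 0.26 at the transition state and C9-C3 with a bond order of 0.26. The bond between the alkyne carbons stands as C8-C3 with a bond order of 2.58. C9-C8 has covered 23% of the way to its product bond order, and C9-C3 has covered 24% of the way to its product bond order. On average the two forming bonds stand at 23% of their change in bond order. What kind of transition state is this, then? The blind forecast that the transition state would be early holds: this is an early transition state.

Now the energies. The level is ωB97M-V/def2-TZVP//B3LYP-D3(BJ)/def2-SVP in the gas phase and the energies are given in electronic energy with zero-point energy, unless something else is named; a barrier is counted from the complex of the two partners. What must the partners pay to reach that geometry? The electronic distortion energy of partner A at B3LYP-D3(BJ)/def2-SVP in the gas phase, 0.5 kcal/mol, is smaller than that of partner B, 2.8 kcal/mol. Set against these stands an electronic interaction energy of -7.0 kcal/mol between the two distorted partners at the transition state at B3LYP-D3(BJ)/def2-SVP in the gas phase. And the orbitals of the two partners? The gap from the HOMO of partner B to the LUMO of partner A at B3LYP-D3(BJ)/def2-SVP, 3.8 eV, is smaller than the gap from the HOMO of partner A to the LUMO of partner B at B3LYP-D3(BJ)/def2-SVP, 8.3 eV.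

Over the whole step you have a reaction energy of -62.0 kcal/mol in electronic energy with zero-point energy between the minima at the two ends of the path at ωB97M-V/def2-TZVP//B3LYP-D3(BJ)/def2-SVP in the gas phase. And the barrier, how high is it? Keeping the structures of the saddle point and of the minima on both sides as B3LYP-D3(BJ)/def2-SVP gave them, the barrier in electronic energy with zero-point energy above the complex of the two partners in the gas phase is 2.6 kcal/mol at B3LYP-D3(BJ)/def2-SVP, 2.3 kcal/mol at M06-2X/6-31G(d), 2.2 kcal/mol at PBE0-D3(BJ)/def2-TZVP, 6.2 kcal/mol at ωB97X-D/def2-TZVP and 5.6 kcal/mol at ωB97M-V/def2-TZVP. The blind forecast of 7.0 kcal/mol for the barrier in electronic energy with zero-point energy above the complex of the two partners at ωB97M-V/def2-TZVP//B3LYP-D3(BJ)/def2-SVP in the gas phase lies 1.4 kcal/mol over the calculated value and counts as a hit.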